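`CC(=O)[CH:5]=[N+:8]=[N-:6].CCO[C:9](C)=[CH2:7]`

Notes to self on the ring of atoms where the bonds change: C5, N8, N6, C7 and C9, five reacting atoms that close up at the saddle point, with the acetyl carbonyl group in the s-trans arrangement relative to the C5-N8 double bond. The step is `CC(=O)[CH:5]=[N+:8]=[N-:6].CCO[C:9](C)=[CH2:7]>>CCO[C@@:9]1(C)[C@H:5](C(C)=O)[N:8]=[N:6][CH2:7]1`.

Reading the drawn structures. In `CC(=O)[CH:5]=[N+:8]=[N-:6]` the carbon C5 carries the acetyl group and a hydrogen, N8 is the middle nitrogen with the formal positive charge, and N6 is the terminal nitrogen with the formal negative charge. In `CCO[C:9](C)=[CH2:7]` the carbon C9 carries the ethoxy group and a methyl group, and C7 is the methylene end. Two bonds form: C5-C9 is a new bond, and N6-C7 is a new bond. C5-N8 drops to a single bond, and C9-C7 drops to a single bond. The product `CCO[C@@:9]1(C)[C@H:5](C(C)=O)[N:8]=[N:6][CH2:7]1` therefore has the acetyl-bearing carbon directly next to the ethoxy-bearing carbon, with the methylene group attached to nitrogen.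

The saddle point and the minima on both sides were optimised at B3LYP-D3(BJ)/def2-SVP in the gas phase; every other level is a single point on those geometries.

Questions to keep open. How high is the barrier at each of the four levels? What does each level give for the reaction energy? By how much does each of the other levels differ from the geometry's own?

Convention for the energies: what follows is electronic energy at B3LYP-D3(BJ)/def2-SVP in the gas phase wherever nothing else is named, with each barrier counted from the separated molecules.

Barriers, same functional with the other basis set, then the other two levels: on the geometries optimised at B3LYP-D3(BJ)/def2-SVP, the saddle point's and those of the minima on both sides, the barrier in electronic energy above the separated molecules in the gas phase comes to 19.7 kcal/mol at B3LYP-D3(BJ)/def2-SVP, 24.0 kcal/mol at B3LYP-D3(BJ)/def2-TZVP, 24.4 kcal/mol at M06-2X/6-311+G(d,p) and 23.4 kcal/mol at ωB97X-D/def2-SVP.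

Reaction energies next. The geometry's own level yields a reaction energy of -18.6 kcal/mol in electronic energy between the separate, relaxed molecules of the two sides at B3LYP-D3(BJ)/def2-SVP in the gas phase. The second level has a reaction energy of -12.3 kcal/mol in electronic energy between the separate, relaxed molecules of the two sides at B3LYP-D3(BJ)/def2-TZVP//B3LYP-D3(BJ)/def2-SVP in the gas phase. The third level comes with a reaction energy of -23.5 kcal/mol in electronic energy between the separate, relaxed molecules of the two sides at M06-2X/6-311+G(d,p)//B3LYP-D3(BJ)/def2-SVP in the gas phase. The fourth shows a reaction energy of -26.4 kcal/mol in electronic energy between the separate, relaxed molecules of the two sides at ωB97X-D/def2-SVP//B3LYP-D3(BJ)/def2-SVP in the gas phase.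

Now the shifts, same order. Going from B3LYP-D3(BJ)/def2-SVP to B3LYP-D3(BJ)/def2-TZVP//B3LYP-D3(BJ)/def2-SVP, in electronic energy in the gas phase, raises the barrier, counted from the separated molecules, by 4.3 kcal/mol. Going from B3LYP-D3(BJ)/def2-SVP to M06-2X/6-311+G(d,p)//B3LYP-D3(BJ)/def2-SVP, in electronic energy in the gas phase, raises the barrier, counted from the separated molecules, by 4.7 kcal/mol. Going from B3LYP-D3(BJ)/def2-SVP to ωB97X-D/def2-SVP//B3LYP-D3(BJ)/def2-SVP, in electronic energy in the gas phase, raises the barrier, counted from the separated molecules, by 3.7 kcal/mol.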